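Student: When these two molecules join into a ring, where on the way does the energy peak, and how do the two new bonds look there?

Tutor: Let us begin at the reactant end, with both molecules still whole. One is `C/[N+:5]([CH2-:9])=[CH:7]/C#N`. Its nitrogen N5 carries a methyl group and a formal positive charge; on one side it is drawn with a double bond to C7, which bears a cyano group, and on the other side it is bonded to the methylene carbon C9, which carries the formal negative charge. The other molecule is `C/[CH:8]=[CH:3]/C#N`, an alkene in which C8 bears a methyl group and C3 bears a cyano group.

Now look at the product, `C[N:5]1[CH2:9][C@@H:8](C)[C@H:3](C#N)[C@H:7]1C#N`. It contains a five-membered ring made of one nitrogen and four carbons. Two contacts are absent in the starting molecules. C7-C3 forms, and C9-C8 forms. The alkene bond C3-C8 and the N5-C7 double bond each drop to a single bond, as the drawing of the product shows. The computed saddle point has the endo shape.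

That leaves us with your questions in sharper form. Where in the stretch of bond changes does the transition state lie? How long are C7-C3 and C9-C8 at that place, and how much bond is there between the atoms? And what remains to be done close to the product end?

Two conventions are needed for the answers. On the electron count between atoms, the bond orders are of Wiberg's kind, in the IAO basis. On the heights, energies are given in electronic energy at B3LYP-D3(BJ)/def2-SVP in the gas phase, unless something else is named, and a barrier is counted from the complex of the two partners.

Now walk along the path and stop at its top, watching the two gaps between the molecules. In the calculation, 35% into the stretch of the path in which the bonds change, the electronic energy at B3LYP-D3(BJ)/def2-SVP in the gas phase stands at 6.4 kcal/mol above the complex of the two partners; C7-C3 is 2.59 Å long (bond order 0.19), C9-C8 is 2.23 Å long (0.36). As for the place of the saddle point, the transition state lies at 35% of the stretch of the path in which the bonds change, and judged by how far the bond changes have come, the transition state is early.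

How high is that top? Read as an activation energy, the top of the path is a 6.4 kcal/mol barrier in electronic energy above the complex of the two partners at B3LYP-D3(BJ)/def2-SVP in the gas phase. A single-point energy on the same geometries yields an 8.3 kcal/mol barrier in electronic energy above the complex of the two partners at ωB97M-V/def2-TZVP//B3LYP-D3(BJ)/def2-SVP in the gas phase.

Is there a resting place beyond the top, a second hill? On that, the path has a single stage.

You may also ask where each new bond reaches the midpoint of its change. The computed bond orders locate it for each separately: C9-C8 is half changed at 43% of the stretch of the path in which the bonds change, and C7-C3 is half changed at 64% of that stretch.

Finally, go on almost to the product end and look once again at the same two carbon-carbon distances, now as edges of the ring. There the optimised path shows that 97% into the stretch of the path in which the bonds change, the electronic energy at B3LYP-D3(BJ)/def2-SVP in the gas phase stands at 29.4 kcal/mol below the complex of the two partners; C7-C3 is 1.77 Å long (bond order 0.81), C9-C8 is 1.58 Å long (0.95).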